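The two reactions are drawn alike except for one group. The first is `CC[c:2]1o[cH:7][cH:8][cH:5]1.FC(F)[CH:6]=[O:1]>>CC[C@:2]12O[C@H:7]([CH:8]=[CH:5]1)[C@H:6](C(F)F)[O:1]2`, in which the furan `CCc1ccco1` meets the aldehyde `O=CC(F)F`. The second is `Br[c:2]1o[cH:7][cH:8][cH:5]1.FC(F)[CH:6]=[O:1]>>FC(F)[C@@H:6]1[C@H:7]2O[C@:2](Br)([CH:5]=[CH:8]2)[O:1]1`, with `Br[c:2]1[cH:5][cH:8][cH:7]o1` as the furan. The ring oxygen joins C2 to C7, C6 is the carbonyl carbon and O1 its oxygen, and C6 carries the difluoromethyl group in both reactions. C2 bears the ethyl group in one member and a bromine atom in the other. Two bonds form, C7-C6 and C2-O1, and the varied group stands directly on an atom that takes a new bond. C6-O1 drops to a single bond. Within the ring, C8-C5 rises to a double bond while C7-C8 and C5-C2 drop to single bonds.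

The forecaster reasoned that the difluoromethyl group would make the aldehyde the electron-poor partner, with the furan supplying electron density. The barrier should fall with a furan richer in electrons and with a C2 better able to bear positive character. The ethyl group was expected to push electrons into the ring and to ease the positive character at C2. A bromine atom was expected to pull electron density out of the ring and to make the bond to oxygen less favourable. The forecaster concluded that the ethyl member would have the lower barrier, and it guessed a size for the gap in kilocalories per mole.

Energies are given in electronic energy at ωB97M-V/def2-TZVP//B3LYP-D3(BJ)/def2-SVP in the gas phase and a barrier is counted from the separated molecules, unless something else is named. The blind forecast that the ethyl member would have the lower barrier holds: the barrier in electronic energy above the separated molecules at ωB97M-V/def2-TZVP//B3LYP-D3(BJ)/def2-SVP in the gas phase for the ethyl member, 13.8 kcal/mol, is lower than that for the bromo member, 17.4 kcal/mol. On the size of the difference, the blind forecast of 2.0 kcal/mol for the gap by which the ethyl member would lie below the other, both barriers taken in electronic energy above the separated molecules at ωB97M-V/def2-TZVP//B3LYP-D3(BJ)/def2-SVP in the gas phase, came out 1.6 kcal/mol too small, which counts as a hit. In the calculation, the barrier in electronic energy above the separated molecules at ωB97M-V/def2-TZVP//B3LYP-D3(BJ)/def2-SVP in the gas phase of the bromo member lies 3.6 kcal/mol above that of the ethyl member.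

The transition states come next. By bond order is meant the Wiberg bond order in the IAO basis, by charge the IAO charge, at B3LYP-D3(BJ)/def2-SVP. A group on C2 raises the question of C2-O1, the bond that closes at that very atom, and C7-C6 is the other bond to set beside it. At the transition state of the ethyl member, C2-O1 is less advanced than C7-C6. For the other member, at the transition state of the bromo member, C7-C6 is further along than C2-O1. Across the pair, the two members are about the same in the share of its change in bond order that C7-C6 has made, the share of its change in bond order that C2-O1 has made, the charge on C7, the charge on C6 and the charge on O1, all at the transition state. At the carbon that bears the varied group, the charge on C2 at the transition state of the ethyl member, 0.33 e, is more positive than that at the transition state of the bromo member, 0.21 e. On the path as a whole, the transition state is central in both members. At the end of the step, the reaction energy in electronic energy between the separate, relaxed molecules of the two sides at ωB97M-V/def2-TZVP//B3LYP-D3(BJ)/def2-SVP in the gas phase for the ethyl member, -7.1 kcal/mol, is lower than that for the bromo member, -5.4 kcal/mol. Finally, for the reader to weigh beside the barriers above, the barrier in electronic energy above the separated molecules at B3LYP-D3(BJ)/def2-SVP in the gas phase for the bromo member, 15.4 kcal/mol, is higher than that for the ethyl member, 11.9 kcal/mol.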